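Let us put the step on the board: `[CH:4](c1c(sc2c1cccc2)-c1ccccc1Cl)=[O:1].C1CC[N:6]([C:9]2=[CH:7]COCC2)[C@@H]1[C:8]([OH:11])=O>>C1OCC/[C:9]([C@H:7]1[C@@H:4](c1c2c(cccc2)sc1-c1c(Cl)cccc1)[OH:1])=[N+:6]1/[C@@H](CCC1)[C:8]([O-:11])=O`.

On the left, C4 is the aldehyde carbon, double-bonded to O1 and attached to a benzothiophene; the neighbouring ring carbon of that benzothiophene bears a chlorophenyl group. The pyranone proline enamine is built on a six-membered ring with one oxygen in it. In that ring, C7 bears one hydrogen and is double-bonded to C9. C9 bears N6, the nitrogen of the proline ring, and the carbon next to N6 bears the acid group: C8, with O11 and its hydrogen H11.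

The drawing shows an addition of a proline enamine to an aldehyde.

Two bonds form, C4-C7 and O1-H11, and one breaks, H11-O11. In the product, N6-C9 rises to a double bond, C9-C7 turns into a single bond and O1-C4 drops to a single bond. The product carries a positive formal charge on N6 and a negative one on O11.

So what do we ask? How long is C4-C7 in the transition state? Does H11 stand nearer to O11 or to O1?

The saddle point shows C4-C7 of length 1.98 Å at the transition state. For H11, H11-O11 at the saddle, 1.06 Å, is shorter than O1-H11, 1.39 Å.

And the bond orders? On the scale we use, the bond orders are Wiberg values, taken from GFN2-xTB. The two forming bonds show a C4-C7 bond order of 0.43 at the transition state and an O1-H11 bond order of 0.22, and the breaking one shows an H11-O11 bond order of 0.62. Around the enamine carbon and nitrogen we have a C9-C7 bond order of 1.32 and an N6-C9 bond order of 1.38. At the aldehyde and the acid group we have an O1-C4 bond order of 1.40 and an O11-C8 bond order of 1.27.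

How high is this saddle point? One convention first: gas-phase free energy (low modes after Grimme, 298 K, 1 atm) is meant, counted from the isolated molecules, unless said otherwise. Geometries and energies come from a neural network potential, OrbMol v2. For this step we have a barrier that comes to 20.9 kcal/mol. A single initial conformer stands behind the barrier.

Where does the step finish? The calculation gives a reaction energy of 7.2 kcal/mol between the isolated, relaxed molecules of the two sides. The potential stands in for ωB97M-V with def2-TZVPD. The energy of the saddle point was lowered by three tenths of a kcal/mol, a shift fitted to DFT on like steps.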